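A: In `FC(F)(F)O/[CH:6]=[CH:1]/[CH2:7][O:8][C:3](C(Cl)(Cl)Cl)=[NH:2]>>FC(F)(F)O[C@H:6]([NH:2][C:3](C(Cl)(Cl)Cl)=[O:8])[CH:1]=[CH2:7]` the bond N2-C6 has to be made and O8-C7 has to be broken.

B: Is that all that changes in the drawing?

A: The bonds of the two chain ends change as well. C3-O8 rises to a double bond, and N2-C3 drops to a single bond. C7-C1 rises to a double bond, and C1-C6 drops to a single bond. The trichloromethyl group stays on C3, and the trifluoromethoxy group stays on C6.

B: What name does that step carry?

A: As drawn, from left to right, this step is a [3,3]-sigmatropic rearrangement of an allylic imidate to an amide (the Overman type).

B: Where do the structures come from?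

A: The saddle point and the minima on both sides were optimised at B3LYP-D3(BJ)/def2-SVP. At the saddle point the reacting atoms form a ring of six atoms, in the chair shape. Every other level in this discussion is a single point on those structures.

B: Then two questions are open. How high is the barrier on the level of the structures, and what does each other level give for the same saddle point?

A: We begin with the level of the structures. The level is B3LYP-D3(BJ)/def2-SVP in the gas phase, the energies are given in electronic energy and a barrier is counted from the reactant at its lowest located minimum, unless something else is named. The calculation gives a barrier of 29.2 kcal/mol above the reactant at its lowest located minimum, in electronic energy at B3LYP-D3(BJ)/def2-SVP in the gas phase. For the whole step it has a reaction energy that comes to -22.2 kcal/mol between the reactant and the product, each at its lowest located minimum, in electronic energy at B3LYP-D3(BJ)/def2-SVP in the gas phase.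

B: Now take B3LYP/def2-SVP. What does the saddle point cost there?

A: On those geometries we find a barrier of 32.7 kcal/mol above the reactant at its lowest located minimum, in electronic energy at B3LYP/def2-SVP//B3LYP-D3(BJ)/def2-SVP in the gas phase. Beside that barrier stands a reaction energy that comes to -20.9 kcal/mol between the reactant and the product, each at its lowest located minimum, in electronic energy at B3LYP/def2-SVP//B3LYP-D3(BJ)/def2-SVP in the gas phase. From B3LYP-D3(BJ)/def2-SVP to B3LYP/def2-SVP//B3LYP-D3(BJ)/def2-SVP the barrier, counted from the reactant at its lowest located minimum, rises by 3.5 kcal/mol; both barriers are in electronic energy in the gas phase.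

B: And with the basis set changed, at B3LYP/6-31G(d)?

A: Here, on the same geometries, we find a barrier of 31.9 kcal/mol above the reactant at its lowest located minimum, in electronic energy at B3LYP/6-31G(d)//B3LYP-D3(BJ)/def2-SVP in the gas phase. For the whole step we have a reaction energy that comes to -18.4 kcal/mol between the reactant and the product, each at its lowest located minimum, in electronic energy at B3LYP/6-31G(d)//B3LYP-D3(BJ)/def2-SVP in the gas phase. From B3LYP-D3(BJ)/def2-SVP to B3LYP/6-31G(d)//B3LYP-D3(BJ)/def2-SVP the barrier, counted from the reactant at its lowest located minimum, rises by 2.7 kcal/mol; both barriers are in electronic energy in the gas phase.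

B: That leaves M06-2X/def2-TZVP. What stands there for the barrier and for the step?

A: On the same structures the calculation has a barrier of 37.0 kcal/mol above the reactant at its lowest located minimum, in electronic energy at M06-2X/def2-TZVP//B3LYP-D3(BJ)/def2-SVP in the gas phase. The step itself comes with a reaction energy that comes to -17.8 kcal/mol between the reactant and the product, each at its lowest located minimum, in electronic energy at M06-2X/def2-TZVP//B3LYP-D3(BJ)/def2-SVP in the gas phase. From B3LYP-D3(BJ)/def2-SVP to M06-2X/def2-TZVP//B3LYP-D3(BJ)/def2-SVP the barrier, counted from the reactant at its lowest located minimum, rises by 7.8 kcal/mol; both barriers are in electronic energy in the gas phase.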